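Which bonds have to be made and broken in `CCC(=O)[N-:7][N+:3](C)=[CH2:6].Br[C:4]#[CH:2]>>CCC(=O)[N:7]1[N:3](C)[CH2:6][C:4](Br)=[CH:2]1`? Two bonds form, C6-C4 and N7-C2. Nothing breaks outright as drawn: C6-N3 drops to a single bond and C4-C2 drops to a double bond.

What do the two molecules bring to these changes? The left-hand molecule holds a chain of three atoms: C6, N3 and N7. C6 is a methylene end, double-bonded to N3. N3 carries a methyl group and a formal positive charge. N7 carries the formal negative charge and the propanoyl group, attached through its carbonyl carbon. The right-hand molecule is a terminal alkyne: C2 bears the hydrogen and C4 bears the bromine.

Which end meets which? C6 ends up bonded to C4, the carbon with the bromine. N7 ends up bonded to C2, the carbon with the hydrogen. So the two ends of the three-atom chain span the two alkyne carbons.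

What does the product look like? It is drawn with a five-membered ring. Going round it, one meets N7, N3, C6, C4 and C2. The single bond between the two nitrogens stays in place, and so do the methyl group on N3 and the propanoyl group on N7. C6 is now a methylene link between N3 and C4, and the bromine remains on C4.

Do the drawn charges survive? N3 starts with one double bond and two single bonds and ends with three single bonds. N7 starts with two bonds and ends with three. Both formal charges vanish, and the product is neutral. C6, C4 and C2 each have four bonds on both sides of the arrow. Every atom of both partners stays in the product.

How high is the barrier to this step?

Energies are electronic, at B3LYP-D3(BJ)/def2-SVP; the barrier is counted from the complex of the two partners; each number in a solvent rests on single points at the gas-phase geometries and is set against the gas phase; 0.5 kcal/mol or less counts as about the same. The calculation gives the step a barrier of 10.5 kcal/mol in the gas phase.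

The conductor-like model raises the barrier by 1.0 kcal/mol in acetonitrile and raises it by 0.5 kcal/mol in toluene: the second counts as about the same as in the gas phase. SMD leaves the barrier unchanged to the tenth of a kcal/mol in acetonitrile and lowers it by 0.1 kcal/mol in toluene: both count as about the same as in the gas phase. For acetonitrile SMD leaves the barrier 1.0 kcal/mol below the conductor-like model's, the larger of the two gaps between the models.

Which atoms take part in the bond changes?

Charges are IAO charges. The labelled atoms are the two nitrogens N7 and N3 and the three carbons C6, C4 and C2: C6-C4 and N7-C2 form between them, C6-N3 drops to a single bond and C4-C2 drops to a double bond. The labelled atoms bear 0.18 e less charge, whatever its sign, at the transition state than at the reactant end of the path. Take 100 steps computed alike whose labelled atoms bear over 0.10 e less charge, signs aside, at the transition state: acetonitrile in the conductor-like model lowers the barrier in 31 of them, leaves it about the same in 35 and raises it in 34; this step is among the 34 with the higher barrier; in SMD acetonitrile leaves this step's barrier about the same.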